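Which bonds change when this carbonyl oxide on a cyclohexane ring reacts, and what sits at the reacting atoms?

Look first at what is attached to the reacting atoms in the reaction as drawn: `CCC(=O)C1CC[C:6](=[O+:9][O-:2])[CH2:4]C1>>CCC(=O)[C@H]1CC[C:6]([O:9][OH:2])=[CH:4]C1`. The step drawn here, read from left to right, is a 1,4-shift of a hydrogen from the syn alkyl group of a carbonyl oxide to its end oxygen.

C6 is a ring carbon with no hydrogen on it, and it carries the carbonyl oxide: O9, with the formal positive charge, is double-bonded to C6, and O2, with the formal negative charge, is the end oxygen, bonded to O9. Beside C6 stands C4, a ring methylene carbon that carries H4 and one further hydrogen. The ring has six carbons. Across it from the carbonyl oxide, a ring carbon bears a propanoyl group, and a single methylene separates that carbon from C4. The product is a cyclohexene with a hydroperoxide group on C6. H4 passes from C4 to O2: the H4-O2 bond forms and the H4-C4 bond breaks. C4-C6 rises to a double bond, C6-O9 drops to a single bond, and the formal charges on O9 and O2 are gone.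

A solvent model enters by single points alone, on the geometries optimised in the gas phase; every barrier here is an electronic energy at B3LYP-D3(BJ)/def2-SVP; every barrier is taken from the reactant at its lowest located minimum. This step's barrier stands at 15.8 kcal/mol in the gas phase and at 17.0 kcal/mol in a conductor-like polarizable continuum model of toluene, a shift of +1.2 kcal/mol with the change of medium. Among the steps counted for the class, 63 in all, the median of the shifts is +1.0 kcal/mol, and +0.5 kcal/mol to +1.6 kcal/mol is the span of eight in ten; this step, itself not counted, lies within that span. Should a further step of the class come up, the barrier in the conductor-like model of toluene is estimated as the one in the gas phase plus 1.0 kcal/mol, in most cases within 0.6 kcal/mol, the span's greatest distance from the median; the margin speaks of the shift alone and leaves open whether the continuum model is right; more than half of the median shift is margin here (0.6 kcal/mol of 1.0 kcal/mol): the direction carries to a further step, the size much less so. For the step at hand, 15.8 kcal/mol plus 1.0 kcal/mol gives 16.8 kcal/mol; the barrier computed in the conductor-like model of toluene is 17.0 kcal/mol, and that leaves 0.2 kcal/mol, inside the margin; without the 1.0 kcal/mol of the rule the gap is 1.2 kcal/mol.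

How often such an estimate holds was counted on some computed cases of the class; for further cases it may hold less often.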